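`C1[C@@H]2[C@H]1[CH2:7][C@@H:1]2[OH:5]`

Bonds to make and break, C7-H5, O5-H5, C1-C7 and O5-C1, as they stand in `C1[C@@H]2[C@H]1[CH2:7][C@@H:1]2[OH:5]>>C1[C@@H]([CH:1]=[O:5])[C@H]1[CH3:7]`. In this step a carbon-hydrogen bond forms, a carbon-carbon bond breaks, a hydrogen-oxygen bond breaks and a carbon-oxygen single bond becomes a double bond; the steps of its class, steps that start from one molecule, taken from two public data sets and computed anew, all share this pattern of bonds between the same elements. Membership goes by the changing bonds and by which of them share an atom, not by what else the molecule bears; the largest member has 10 non-hydrogen atoms. The reactant is a bicyclic alcohol of five carbons: a three-membered carbocycle and a four-membered carbocycle share one carbon-carbon bond between two ring-fusion carbons, each bearing one hydrogen. The four-membered ring runs through those two carbons plus C7 and C1. C7 is a methylene carbon joined to C1 and to one ring-fusion carbon. C1 bears one hydrogen and the hydroxyl group, O5 with H5 on it, and its other carbon neighbour is the second ring-fusion carbon. An unlabelled methylene completes the three-membered ring. H5 passes from O5 to C7: O5-H5 breaks and C7-H5 forms. C1-C7 breaks in the same step, and the four-membered ring opens. O5-C1 rises to a double bond. At the saddle point the reacting atoms C1, O5, H5 and C7 form a ring of four atoms. The product, `[CH3:7][C@H]1C[C@H]1[CH:1]=[O:5]`, is a cyclopropane with a new aldehyde group and a new methyl group on neighbouring ring carbons: C1 is the aldehyde carbon, and C7 is the methyl carbon, with the former H5 among its three hydrogens. One level throughout, B3LYP-D3(BJ)/def2-SVP, gas phase, geometries and harmonic frequencies included; in this class one molecule passes through the saddle point; each barrier is taken from the minimum at the reactant end of the path. No vibration is ever at rest; what all of them keep at absolute zero is the zero-point energy, and its change enters the barrier. This step has an electronic barrier of 72.9 kcal/mol; with zero-point energy it stands at 68.2 kcal/mol: a correction of -4.7 kcal/mol. 191 of this class's steps give a median correction of -4.9 kcal/mol; their middle four fifths span -5.7 kcal/mol to -3.9 kcal/mol; the step told here lies inside that range. With only the electronic barrier of a further step in hand: take off 4.9 kcal/mol, keep 1.0 kcal/mol as margin; at least four of five counted steps lay inside. Applied here the rule yields 68.0 kcal/mol, the calculation 68.2 kcal/mol; that leaves 0.2 kcal/mol, which is inside the margin.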